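`CC/[C:9](C)=[S+:4]/[O-:7].FC(F)(F)[C:3]#[CH:2]>>CC[C@@:9]1(C)[S:4][O:7][C:3](C(F)(F)F)=[CH:2]1`

`C/[C:9](C1OCCO1)=[S+:4]\[O-:7].FC(F)(F)[C:3]#[CH:2]>>C[C@@:9]1(C2OCCO2)[S:4][O:7][C:3](C(F)(F)F)=[CH:2]1`

Each of the two reactions drawn here, read from left to right, is a 1,3-dipolar cycloaddition of a sulfine (a thiocarbonyl oxide) to an alkyne.

In both reactions the partner is the same alkyne, `[CH:2]#[C:3]C(F)(F)F`: its terminal carbon C2 bears a hydrogen, and C3 bears a trifluoromethyl group. Both sulfines also share one core. C9 is doubly bonded to S4, S4 carries a formal positive charge, and O7, bonded to S4, carries a formal negative charge. C9 bears a methyl group in both. The new bond C9-C2 forms at the carbon end of the sulfine, and the new bond O7-C3 forms at its oxygen end. Two bonds thus form, and none is drawn as breaking. C9-S4 drops to a single bond, and the C2-C3 triple bond becomes a double bond.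

The one group that is changed sits on C9, an atom that gains a bond. The ethyl member has an ethyl group there, in the sulfine `CC/[C:9](C)=[S+:4]/[O-:7]`. The 1,3-dioxolan-2-yl member has a 1,3-dioxolan-2-yl group there, in the sulfine `C/[C:9](=[S+:4]\[O-:7])C1OCCO1`. This group is a saturated five-membered ring of two oxygens and three carbons, joined to C9 through the ring carbon between the two oxygens.

Each product is a neutral five-membered ring of C9, S4, O7, C3 and C2, with no formal charges. S4 stands between C9 and O7, and C3 keeps the trifluoromethyl group. C9 is now a saturated carbon bearing the methyl group, the changed group, S4 and C2, and it is drawn with one configuration.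

No lower barrier is named where the two lie within 1.0 kcal/mol; no structure is optimised anew in the solvent model: the geometries are the gas-phase ones; for either member a barrier is the height above the separated molecules; the barriers are given in electronic energy, all of them at B3LYP-D3(BJ)/def2-SVP. The ethyl member's barrier stands at 12.1 kcal/mol and the 1,3-dioxolan-2-yl member's at 10.7 kcal/mol in the gas phase: the two lie 1.4 kcal/mol apart, and the 1,3-dioxolan-2-yl member has the lower barrier. In a conductor-like polarizable continuum model of acetonitrile one finds a barrier of 13.4 kcal/mol for the ethyl member and of 12.7 kcal/mol for the 1,3-dioxolan-2-yl member: the two lie 0.7 kcal/mol apart, too close to call. Set against the gas phase, the conductor-like model of acetonitrile moves the ethyl member's barrier by +1.3 kcal/mol and the 1,3-dioxolan-2-yl member's by +2.0 kcal/mol: the gap (the 1,3-dioxolan-2-yl member's barrier less the ethyl member's) goes from -1.4 kcal/mol to -0.7 kcal/mol and so moves by 0.7 kcal/mol. For the 562 pairs counted in this class, which 457 reactions make up, the same change of medium moves a barrier by 3.0 kcal/mol in the median and a pair's gap by 0.4 kcal/mol, sizes without sign; eight of ten gaps move by 1.0 kcal/mol or less; 276 of the pairs have a gap that is called in the gas phase: in the conductor-like model of acetonitrile the order is kept in 221 of these, turned round in 1 and too close to call in 54; this pair is among those counted. If a further pair of this class is in question, the gap in the gas phase stands for the gap in the conductor-like model of acetonitrile, give or take 1.0 kcal/mol in eight cases of ten; a barrier by itself moves by 3.0 kcal/mol in the median, at least twice as far as a gap (0.4 kcal/mol); what is counted is what the change of medium does to a pair's gap, not the error of the continuum model. This pair's own move of the gap, 0.7 kcal/mol, lies within the 1.0 kcal/mol that covers eight cases of ten; the 1,3-dioxolan-2-yl member has the lower barrier in the gas phase; in the conductor-like model of acetonitrile the two are too close to call.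

How often such an estimate holds was counted on some computed cases of the class; for further cases it may hold less often.

Oxidised sulfur needs a larger basis than def2-SVP. On the same geometries the more reliable ωB97M-V/def2-TZVP gives gas-phase barriers of 21.5 kcal/mol for the ethyl member and 20.6 kcal/mol for the 1,3-dioxolan-2-yl member.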